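Two carbon-carbon bonds have to form, and no bond has to break. I start from the diene, `CO[c:6]1[cH:8][cH:5]o[cH:2]1`. C2 and C5 are the two carbons bound to the ring oxygen. The methoxy group stands on C6, and C6 is bonded to C2. The other molecule is `COC(=O)[CH:3]=[CH2:4]`. C3 carries the ester group, and C4 is the methylene end.

Some changes are common to every path. C3-C4 drops to a single bond. C5-C8 and C6-C2 drop to single bonds. C8-C6 rises to a double bond.

The fork lies in the pairing. C5 can bond to C3 while C2 bonds to C4. Those are the para paths. Or C5 can bond to C4 while C2 bonds to C3. Those are the meta paths. So the ester carbon C3 ends up bonded to C5 in one pairing and to C2, the neighbour of C6, in the other. Each pairing then comes under two names, endo and exo. That makes four paths from the same two molecules. The endo para path ends in `COC(=O)[C@@H]1C[C@H]2O[C@@H]1C=C2OC`, and the exo meta path in `COC(=O)[C@@H]1C[C@H]2C=C(OC)[C@@H]1O2`. The endo meta path ends in `COC(=O)[C@H]1C[C@H]2C=C(OC)[C@@H]1O2`, and the exo para path in `COC(=O)[C@@H]1C[C@@H]2O[C@H]1C=C2OC`. In all four the ester carbonyl group is s-cis to the reacting C3-C4 double bond at the transition state, and at each transition state the reacting atoms form a ring of six atoms.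

What is open? Which pairing comes with the lowest barrier? Do endo and exo differ in the same direction for both pairings? I need a scale for the bonds. Bond orders are Wiberg bond orders in the IAO basis, at B3LYP-D3(BJ)/def2-SVP. How far has each new bond come at each transition state?

I take the endo para path. The optimised structure has lengths of 2.60 Å for C5-C3 and 1.90 Å for C2-C4 at the transition state of the endo para path. C5-C3 has covered 22% of the way to its product bond order, and C2-C4 has covered 57% of the way to its product bond order.

Now I turn to the exo meta path, with the other pairing. Here I find lengths of 1.98 Å for C5-C4 and 2.30 Å for C2-C3 at the transition state of the exo meta path. C5-C4 has covered 54% of the way to its product bond order, and C2-C3 has covered 34% of the way to its product bond order.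

Then the endo meta path. The computed structure shows lengths of 1.98 Å for C5-C4 and 2.36 Å for C2-C3 at the transition state of the endo meta path. C5-C4 has covered 53% of the way to its product bond order, and C2-C3 has covered 32% of the way to its product bond order.

That leaves the exo para path. I read lengths of 2.40 Å for C5-C3 and 1.97 Å for C2-C4 at the transition state of the exo para path. C5-C3 has covered 30% of the way to its product bond order, and C2-C4 has covered 54% of the way to its product bond order.

Now I need energies. Barriers are counted from the separated molecules; unless something else is named they are given in electronic energy, in the gas phase, at ωB97M-V/def2-TZVP//B3LYP-D3(BJ)/def2-SVP. How high is each path? In rising order of the barrier in electronic energy above the separated molecules at ωB97M-V/def2-TZVP//B3LYP-D3(BJ)/def2-SVP in the gas phase: the endo para path, 11.6 kcal/mol; the endo meta path, 13.2 kcal/mol; the exo para path, 15.7 kcal/mol; the exo meta path, 17.4 kcal/mol. Across the series I have a range of 5.8 kcal/mol between the lowest and the highest value of the barrier in electronic energy above the separated molecules at ωB97M-V/def2-TZVP//B3LYP-D3(BJ)/def2-SVP in the gas phase in the series.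

I set the two endo paths side by side. The endo para path is favoured over the endo meta path, of the paths computed, and the barrier in electronic energy above the separated molecules at ωB97M-V/def2-TZVP//B3LYP-D3(BJ)/def2-SVP in the gas phase of the endo meta path lies 1.6 kcal/mol above that of the endo para path. Next I set the endo para path beside each exo path. The barrier in electronic energy above the separated molecules at ωB97M-V/def2-TZVP//B3LYP-D3(BJ)/def2-SVP in the gas phase of the endo para path lies 4.1 kcal/mol below that of the exo para path. Beside that, the barrier in electronic energy above the separated molecules at ωB97M-V/def2-TZVP//B3LYP-D3(BJ)/def2-SVP in the gas phase of the endo para path lies 5.8 kcal/mol below that of the exo meta path.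

What sets the transition states apart? I go back to the new bonds, one pairing at a time. On the para paths, C5-C3 at the transition state of the endo para path, 2.60 Å, is longer than C2-C4, 1.90 Å. Likewise, C5-C3 at the transition state of the exo para path, 2.40 Å, is longer than C2-C4, 1.97 Å. On the meta paths, C5-C4 at the transition state of the exo meta path, 1.98 Å, is shorter than C2-C3, 2.30 Å. Beside it, C2-C3 at the transition state of the endo meta path, 2.36 Å, is longer than C5-C4, 1.98 Å.

Which new bond has come further on the para paths? At the transition state of the endo para path, C2-C4 is further along than C5-C3, and at the transition state of the exo para path, C2-C4 is further along than C5-C3.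

Where does each transition state stand along its path? The transition state of the endo para path is early, and the transition state of the exo meta path is central. For the remaining two, the transition state of the endo meta path is central, and the transition state of the exo para path is central.

Now the reaction energies. I start with a reaction energy on the endo para path of -21.1 kcal/mol in electronic energy between the separate, relaxed molecules of the two sides at ωB97M-V/def2-TZVP//B3LYP-D3(BJ)/def2-SVP in the gas phase. Next comes a reaction energy on the exo meta path of -19.6 kcal/mol in electronic energy between the separate, relaxed molecules of the two sides at ωB97M-V/def2-TZVP//B3LYP-D3(BJ)/def2-SVP in the gas phase. Then I have a reaction energy on the endo meta path of -21.3 kcal/mol in electronic energy between the separate, relaxed molecules of the two sides at ωB97M-V/def2-TZVP//B3LYP-D3(BJ)/def2-SVP in the gas phase. I end on a reaction energy on the exo para path of -20.1 kcal/mol in electronic energy between the separate, relaxed molecules of the two sides at ωB97M-V/def2-TZVP//B3LYP-D3(BJ)/def2-SVP in the gas phase.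

Does the reaction energy go along with the barrier here?

Among the four paths, in every pair that differs in both, the lower barrier in electronic energy above the separated molecules at ωB97M-V/def2-TZVP//B3LYP-D3(BJ)/def2-SVP in the gas phase goes with the lower reaction energy between the separate, relaxed molecules of the two sides; in three further pairs the barrier differs though the reaction energy does not.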